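`C[C:1]([CH3:9])=[C:8](C)[CH-:2][N+:10]#[C:3]c1ccco1>>C[C:1](=[CH2:9])/[C:8](C)=[CH:2]\[N:10]=[CH:3]\c1ccco1`

`C[C:1]([CH3:9])=[C:8](C)[CH-:2][N+:10]#[C:3]C#N>>C[C:1](=[CH2:9])/[C:8](C)=[CH:2]\[N:10]=[CH:3]\C#N`

Each of the two reactions drawn here, read from left to right, is a [1,6] shift of hydrogen from a methyl group, cis to the dipole on the far carbon of the vinyl group, to the nitrile carbon of a C-vinyl nitrile ylide, giving a 2-azatriene.

Both reactions share one frame and one set of reacting atoms. In each reactant, C1 carries two methyl groups, one of them C9 with its hydrogen H9, and is doubly bonded to C8; C8 carries another methyl group and is joined to C2. C2 bears one hydrogen and the formal negative charge, and it is bonded to N10, which bears the formal positive charge and is triply bonded to C3. The drawn changes are the same in both members: H9-C3 forms and H9-C9 breaks. In the same step, C9-C1 rises to a double bond, C8-C2 rises to a double bond, C1-C8 drops to a single bond, and N10-C3 drops to a double bond. The one group that is changed is the group on C3, the atom that receives H9. The 2-furyl member has a furan ring there, bonded through the ring carbon next to oxygen; the cyano member has a cyano group, bonded through its carbon. Neither group changes its own bonds as drawn. Each product carries no formal charges, and its chain from C9 to C3 has three double bonds alternating with single bonds; C3 bears the former H9 beside its group.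

Either member's barrier starts from the reactant at its lowest located minimum; the geometries come from B3LYP-D3(BJ)/def2-SVP for both kinds of energy, the harmonic frequencies from the same level; at 1.0 kcal/mol or less a gap counts as too close to call; the barriers are given at B3LYP-D3(BJ)/def2-SVP, in the gas phase, all of them; a free energy here means 298.15 K and an ideal gas at 1 atm for every molecule. The barriers in electronic energy are 12.5 kcal/mol for the 2-furyl member and 13.9 kcal/mol for the cyano member; the 2-furyl member's is the lower by 1.4 kcal/mol. The 2-furyl member's barrier stands at 12.3 kcal/mol and the cyano member's at 13.5 kcal/mol in free energy; the gap is 1.2 kcal/mol, and the lower barrier is the 2-furyl member's. The 2-furyl member's barrier moves by -0.2 kcal/mol from electronic energy to free energy, the cyano member's by -0.4 kcal/mol; with its sign, as the cyano member's barrier less the 2-furyl member's, the gap reads +1.4 kcal/mol and then +1.2 kcal/mol: a move of 0.2 kcal/mol. Across 123 counted pairs of 113 reactions in this class, a gap moves by 0.3 kcal/mol in the median where a barrier moves by 0.7 kcal/mol (sizes alone), and by 0.8 kcal/mol or less in eight pairs of ten; taken over the 40 pairs whose gap is called in electronic energy: the same order in free energy in 30, the other order in none, too close to call in 10; this pair is among those counted. With a further pair of the class in view, the gap in free energy is usually found within 0.8 kcal/mol of the gap in electronic energy; the barriers themselves move at least twice as far: 0.7 kcal/mol in the median against 0.3 kcal/mol; the 0.8 kcal/mol comes from the spread of the gaps' moves and says nothing of the error of the harmonic treatment. This pair's own move of the gap, 0.2 kcal/mol, lies within the 0.8 kcal/mol that covers eight cases of ten; and the order stands: the lower barrier is the 2-furyl member's in electronic energy and in free energy.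

How often such an estimate holds was counted on some computed cases of the class; for further cases it may hold less often.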